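When one group on a six-membered ring of four nitrogens and two carbons is changed across eight members, which computed quantity changes along with the barrier of that ring's addition to an alkyne?

The reaction is the same throughout, and the isobutyl member can stand for the others: `CC(C)C[c:6]1[n:9][n:3][cH:5][n:7][n:11]1.C[C:4]#[CH:8]>>CC(C)C[C@@:6]12[N:9]=[N:3][C@@H:5]([N:7]=[N:11]1)[C:4](C)=[CH:8]2`. Its ring partner is `CC(C)C[c:6]1[n:9][n:3][cH:5][n:7][n:11]1`, the alkyne is `[CH:8]#[C:4]C`, and the product is `C[C:4]1=[CH:8][C@:6]2(CC(C)C)[N:9]=[N:3][C@H:5]1[N:7]=[N:11]2`. Reading the labels round the ring gives C6, N9, N3, C5, N7, N11 and back to C6, with two nitrogens between the ring carbons on either side. The alkyne offers C4, which bears the methyl group, and C8, which bears hydrogen. Two bonds form: C6-C8 and C5-C4. As drawn, C8-C4 drops to a double bond. The ring bonds C6-N9, C6-N11, N3-C5 and N7-C5 each drop to a single bond, while N9-N3 and N11-N7 each rise to a double bond. C5 and C6 are therefore joined in the product by three bridges of two atoms each.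

What differs stands at one place only: the group on C6, directly on an atom that takes a new bond. C5 carries hydrogen in every member, and the alkyne never changes. Sorted by the atom that joins the group to C6, the members fall into three kinds. Six join through carbon, the bromo member `Brc1nncnn1` joins through bromine, and the isopropoxy member `CC(C)Oc1nncnn1` joins through oxygen. Among the six, the 2-pyridyl group of `c1ccc(-c2nncnn2)nc1` joins through a ring carbon next to the pyridine nitrogen, and the tert-butyl group of `CC(C)(C)c1nncnn1` through a carbon bearing three methyl groups. The other four join through a methylene, which carries a branched carbon in the isobutyl member, a methyl group in the ethyl member `CCc1nncnn1`, oxygen in the hydroxymethyl member `OCc1nncnn1`, and an ester carbon in the (methoxycarbonyl)methyl member `COC(=O)Cc1nncnn1`.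

Two things stand open: how high each barrier is, and what changes along with it. The energy of the whole change is the quantity to examine at the outset. Throughout, unless the sentence names something else, read every energy as electronic energy at ωB97M-V/def2-TZVP on geometries from B3LYP-D3(BJ)/def2-SVP in the gas phase and every barrier as measured from the separated molecules.

Beginning with two groups joined through different atoms, the calculation gives a reaction energy of -37.3 kcal/mol in electronic energy between the separate, relaxed molecules of the two sides at ωB97M-V/def2-TZVP//B3LYP-D3(BJ)/def2-SVP in the gas phase for the isobutyl member beside a reaction energy of -40.0 kcal/mol in electronic energy between the separate, relaxed molecules of the two sides at ωB97M-V/def2-TZVP//B3LYP-D3(BJ)/def2-SVP in the gas phase for the bromo member. The 2-pyridyl group brings a reaction energy of -41.3 kcal/mol in electronic energy between the separate, relaxed molecules of the two sides at ωB97M-V/def2-TZVP//B3LYP-D3(BJ)/def2-SVP in the gas phase for the 2-pyridyl member, and the ethyl group brings a reaction energy of -38.8 kcal/mol in electronic energy between the separate, relaxed molecules of the two sides at ωB97M-V/def2-TZVP//B3LYP-D3(BJ)/def2-SVP in the gas phase for the ethyl member. The two groups with a heteroatom or ester carbon on the methylene come with a reaction energy of -40.5 kcal/mol in electronic energy between the separate, relaxed molecules of the two sides at ωB97M-V/def2-TZVP//B3LYP-D3(BJ)/def2-SVP in the gas phase for the hydroxymethyl member and a reaction energy of -39.8 kcal/mol in electronic energy between the separate, relaxed molecules of the two sides at ωB97M-V/def2-TZVP//B3LYP-D3(BJ)/def2-SVP in the gas phase for the (methoxycarbonyl)methyl member. The tert-butyl group comes with a reaction energy of -39.7 kcal/mol in electronic energy between the separate, relaxed molecules of the two sides at ωB97M-V/def2-TZVP//B3LYP-D3(BJ)/def2-SVP in the gas phase for the tert-butyl member. The isopropoxy group, the one with oxygen directly on C6, comes with a reaction energy of -34.7 kcal/mol in electronic energy between the separate, relaxed molecules of the two sides at ωB97M-V/def2-TZVP//B3LYP-D3(BJ)/def2-SVP in the gas phase for the isopropoxy member.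

A line through these eight members comes next. Across the series the barrier in electronic energy above the separated molecules at ωB97M-V/def2-TZVP//B3LYP-D3(BJ)/def2-SVP in the gas phase goes up as the reaction energy in electronic energy between the separate, relaxed molecules of the two sides at ωB97M-V/def2-TZVP//B3LYP-D3(BJ)/def2-SVP in the gas phase goes up. In numbers, a line through the 8 members gives the barrier in electronic energy above the separated molecules at ωB97M-V/def2-TZVP//B3LYP-D3(BJ)/def2-SVP in the gas phase a slope of 0.7 kcal/mol per kcal/mol against the reaction energy in electronic energy between the separate, relaxed molecules of the two sides at ωB97M-V/def2-TZVP//B3LYP-D3(BJ)/def2-SVP in the gas phase, with r squared 0.81 and a scatter of 0.7 kcal/mol. As a test of that line, a line against the reaction energy in electronic energy between the separate, relaxed molecules of the two sides at ωB97M-V/def2-TZVP//B3LYP-D3(BJ)/def2-SVP in the gas phase that was fitted without the isopropoxy member puts the barrier in electronic energy above the separated molecules at ωB97M-V/def2-TZVP//B3LYP-D3(BJ)/def2-SVP in the gas phase of that member at 20.6 kcal/mol, which came out 0.7 kcal/mol too high.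

How high are the barriers themselves? The lowest barriers in electronic energy above the separated molecules at ωB97M-V/def2-TZVP//B3LYP-D3(BJ)/def2-SVP in the gas phase in the series are about the same: 14.9 kcal/mol for the hydroxymethyl member and 15.2 kcal/mol for the 2-pyridyl member. Beside these stands a barrier for the ethyl member of 17.5 kcal/mol in electronic energy above the separated molecules at ωB97M-V/def2-TZVP//B3LYP-D3(BJ)/def2-SVP in the gas phase. Of two groups joined through carbon, the barrier in electronic energy above the separated molecules at ωB97M-V/def2-TZVP//B3LYP-D3(BJ)/def2-SVP in the gas phase for the (methoxycarbonyl)methyl member, 16.5 kcal/mol, is lower than that for the tert-butyl member, 17.9 kcal/mol. Setting the bromo group beside a carbon chain, the barrier in electronic energy above the separated molecules at ωB97M-V/def2-TZVP//B3LYP-D3(BJ)/def2-SVP in the gas phase for the bromo member, 17.0 kcal/mol, is lower than that for the isobutyl member, 18.1 kcal/mol. With oxygen on C6, the highest barrier in electronic energy above the separated molecules at ωB97M-V/def2-TZVP//B3LYP-D3(BJ)/def2-SVP in the gas phase in the series is 19.9 kcal/mol, for the isopropoxy member. The series spans a range of 5.0 kcal/mol between the lowest and the highest value of the barrier in electronic energy above the separated molecules at ωB97M-V/def2-TZVP//B3LYP-D3(BJ)/def2-SVP in the gas phase in the series.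

Does the reaction energy go along with the barrier, pair by pair?

Among the eight members, in every pair that differs in both, the lower barrier in electronic energy above the separated molecules at ωB97M-V/def2-TZVP//B3LYP-D3(BJ)/def2-SVP in the gas phase goes with the lower reaction energy between the separate, relaxed molecules of the two sides; in four further pairs the barrier differs though the reaction energy does not.

The transition state itself is the next place to look. The bond orders are of Wiberg's kind, in the IAO basis, at B3LYP-D3(BJ)/def2-SVP. The transition state is early in all eight members. How far have the two new bonds come in the member with oxygen on C6? There, C6-C8 has covered 33% of the way to its product bond order at the transition state of the isopropoxy member, and C5-C4 has covered 33% of the way to its product bond order. For the 2-pyridyl group the calculation states that C6-C8 and C5-C4 are about equally far along at the transition state of the 2-pyridyl member.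

The distances complete the account. The optimised structures have C6-C8 at 2.14 Å and C5-C4 at 2.21 Å at the transition state of the isobutyl member, and C6-C8 at 2.15 Å and C5-C4 at 2.19 Å at the transition state of the bromo member. The series goes on with C6-C8 at 2.14 Å and C5-C4 at 2.19 Å at the transition state of the 2-pyridyl member, and C6-C8 at 2.13 Å and C5-C4 at 2.23 Å at the transition state of the ethyl member. The two groups with oxygen in them and a methylene on C6 give C6-C8 at 2.10 Å and C5-C4 at 2.24 Å at the transition state of the hydroxymethyl member, and C6-C8 at 2.15 Å and C5-C4 at 2.20 Å at the transition state of the (methoxycarbonyl)methyl member. Then come C6-C8 at 2.16 Å and C5-C4 at 2.21 Å at the transition state of the tert-butyl member, and C6-C8 at 2.12 Å and C5-C4 at 2.14 Å at the transition state of the isopropoxy member.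

Does the C5-C4 distance at the transition state go along with the barrier?

Among the eight members, in nine of the ten pairs that differ in both, the lower barrier in electronic energy above the separated molecules at ωB97M-V/def2-TZVP//B3LYP-D3(BJ)/def2-SVP in the gas phase goes with the longer C5-C4 distance at the transition state, in the other one with the shorter; in ten further pairs the barrier differs though that distance does not.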